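`CC(C)/[CH:8]=[S+:9]/[O-:7].O=C[CH:5]=[CH2:3]>>CC(C)[C@H:8]1[S:9][O:7][CH2:3][C@@H:5]1C=O`

`CC(C)/[CH:8]=[S+:9]/[O-:7].c1csc([CH:5]=[CH2:3])n1>>CC(C)[C@H:8]1[S:9][O:7][CH2:3][C@@H:5]1c1nccs1`

The two reactions drawn here belong to one class: read from left to right, each is a 1,3-dipolar cycloaddition of a sulfine (a thiocarbonyl oxide) to an alkene.

One group is swapped between the formyl member and the thiazol-2-yl member, and it is the group on C5. In the formyl member, C5 carries an aldehyde group. In the thiazol-2-yl member, C5 carries a thiazole ring of five atoms, attached through the ring carbon that lies between the nitrogen and the sulfur. Everything else in the drawing is identical. The sulfine is the same molecule in both reactions: C8 holds an isopropyl group and one hydrogen and is double-bonded to S9, which is drawn with a positive charge, and O7 on S9 is drawn with a negative charge. The alkene has a methylene end, C3, double-bonded to C5. Two bonds form in each reaction: C8-C5 and O7-C3. C8-S9 drops to a single bond, and C5-C3 drops to a single bond. No bond breaks outright. The changed group sits directly on a reacting atom, C5, which gains a bond to C8. Each product is a ring of five atoms, running C8, S9, O7, C3, C5, with neutral sulfur and oxygen, the isopropyl group on C8, and the aldehyde group or the thiazole ring on C5.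

Electronic energy and the gas phase hold for every barrier here; for either member a barrier is the height above the separated molecules; the energies at both levels rest on the geometries optimised at B3LYP-D3(BJ)/def2-SVP; no lower barrier is named where the two lie within 1.0 kcal/mol. Each member's transition state is the exo one; the endo paths are not compared here.

At B3LYP-D3(BJ)/def2-SVP the barrier is 4.2 kcal/mol for the formyl member and 5.6 kcal/mol for the thiazol-2-yl member: the two lie 1.4 kcal/mol apart, and the formyl member has the lower barrier.

At ωB97M-V/def2-TZVP, the formyl member has a barrier of 16.1 kcal/mol and the thiazol-2-yl member one of 17.9 kcal/mol; the formyl member's is the lower by 1.8 kcal/mol.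

The barriers move by +11.9 kcal/mol for the formyl member and by +12.3 kcal/mol for the thiazol-2-yl member between B3LYP-D3(BJ)/def2-SVP and ωB97M-V/def2-TZVP; the gap, the thiazol-2-yl member's barrier less the formyl member's, goes from +1.4 kcal/mol to +1.8 kcal/mol: a move of 0.4 kcal/mol.

Across 436 counted pairs of 356 reactions in this class, a gap moves by 0.7 kcal/mol in the median where a barrier moves by 11.6 kcal/mol (sizes alone), and by 1.1 kcal/mol or less in eight pairs of ten; among the 297 pairs with a called gap at B3LYP-D3(BJ)/def2-SVP the order is the same at ωB97M-V/def2-TZVP for 249, the other way round for none and too close to call for 48; the count holds this pair too.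

If a further pair of this class is in question, the estimate of the gap at ωB97M-V/def2-TZVP is the gap at B3LYP-D3(BJ)/def2-SVP, to within 1.1 kcal/mol in eight cases of ten; a single barrier is another matter: its median move, 11.6 kcal/mol, is at least twice the gap's, 0.7 kcal/mol; these numbers are on the change of level alone, not on how true either level is.

For this pair the gap's move is 0.4 kcal/mol: within the 1.1 kcal/mol of eight in ten; the formyl member has the lower barrier at B3LYP-D3(BJ)/def2-SVP and at ωB97M-V/def2-TZVP alike: the order holds.

How often such an estimate holds was counted on some computed cases of the class; for further cases it may hold less often.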